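Start with what sits where in the drawing, keeping the reacting atoms in view: `C[C:5](=O)[O:6]/[C:9](C)=[N:7]/c1cc(F)cc(F)c1>>C[C:5](=O)[N:7](c1cc(F)cc(F)c1)[C:9](C)=[O:6]`. The step drawn here, read from left to right, is a Mumm rearrangement.

Left-hand molecule: its reacting part is open-chain, and C9 carries a methyl group, a single bond to O6 and a double bond to N7. N7 carries a phenyl ring with a fluorine on each of its two meta positions. That aryl ring is six-membered and is the one ring drawn on either side of the arrow. O6 carries an acetyl group through C5, so C5 bears a methyl group, a carbonyl oxygen and O6. O6 and N7 both sit on C9, so the path from C5 to N7 runs through O6 and C9. There is no hydrogen on C5, O6, C9 or N7, so no proton has a part in the change as drawn.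

Four bonds change, all among those same four atoms. N7-C5 is the new bond, and O6-C5 breaks. C9-O6 rises to a double bond, and C9-N7 drops to a single bond. Both methyl groups, the carbonyl oxygen on C5 and the fluorinated ring stay as they were, and the two sides of the arrow are isomers.

New in the product, `C[C:5](=O)[N:7]([C:9](C)=[O:6])c1cc(F)cc(F)c1`: N7 now bears two acetyl groups beside its aryl ring, one built on C5, the other on C9, with O6 as the carbonyl oxygen of C9.

On geometries from B3LYP-D3(BJ)/def2-SVP throughout: electronic energies in the gas phase, with barriers from the reactant at its lowest located minimum. This step's barrier is 23.2 kcal/mol at M06-2X/def2-TZVP and 21.0 kcal/mol at ωB97M-V/def2-TZVP: it moves by -2.2 kcal/mol. The class's own record, 110 steps computed alike: a median move of -2.6 kcal/mol, eight of ten from -2.9 kcal/mol to -2.1 kcal/mol: this step lies inside that span. Add the class's median to a barrier at M06-2X/def2-TZVP: in eight of ten or more of these steps the sum lay within 0.5 kcal/mol of the barrier at ωB97M-V/def2-TZVP; on a next step of the class allow for as much. On this step itself 23.2 kcal/mol with the median added gives 20.6 kcal/mol, 0.4 kcal/mol from the 21.0 kcal/mol at ωB97M-V/def2-TZVP: within that allowance; with nothing added the two barriers lie 2.2 kcal/mol apart; this step is itself among the 110 steps counted.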